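`CCO[C:9](=[O:3])[CH2:4][SiH:5](C)C`

This step has one bond to make and one to break: Si5-O3 forms and Si5-C4 breaks in the reaction `CCO[C:9](=[O:3])[CH2:4][SiH:5](C)C>>CCO[C:9]([O:3][SiH:5](C)C)=[CH2:4]`. The step drawn here, read from left to right, is a 1,3-shift of a silyl group from carbon to oxygen.

The reactant `CCO[C:9](=[O:3])[CH2:4][SiH:5](C)C` is an ethyl ester. Its carbonyl carbon C9 has three neighbours: the ethoxy oxygen, the carbonyl oxygen O3, held by a double bond, and the methylene carbon C4. C4 carries two hydrogens, and its other two bonds go to C9 and to the silicon atom Si5. Si5 carries two methyl groups and one hydrogen besides C4, four bonds in all. O3 is bonded to C9 alone. In the reactant, Si5 and O3 have no bond between them: C4 and C9 stand between them in the chain Si5, C4, C9, O3. These are the four atoms that take part. The ethyl group, the two methyl groups and the hydrogen on silicon stay attached as they are, and neither side of the reaction holds a ring or a formal charge.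

C4-C9 rises to a double bond, and C9-O3 drops to a single bond. The product `[CH2:4]=[C:9](OCC)[O:3][SiH:5](C)C` is a silyl ketene acetal. What is new in it is an oxygen-silicon link at O3 and a carbon-carbon double bond, with C4 now a methylene end and C9 bearing two singly bonded oxygens.

The geometries come from B3LYP-D3(BJ)/def2-SVP; the barriers, electronic energies in the gas phase, count from the reactant at its lowest located minimum. This step's barrier is 38.4 kcal/mol at B3LYP-D3(BJ)/def2-SVP and 35.1 kcal/mol at ωB97M-V/def2-TZVP: it moves by -3.3 kcal/mol. That move has a median of -3.5 kcal/mol in its class (118 steps computed alike) and runs from -4.1 kcal/mol to -2.7 kcal/mol in eight of ten: this step lies inside that span. What to allow for on a next step of this class computed alike: 0.8 kcal/mol around the barrier at B3LYP-D3(BJ)/def2-SVP with the class's median added, as in eight of ten or more of these steps. On this step itself 38.4 kcal/mol with the median added gives 34.9 kcal/mol, 0.2 kcal/mol from the 35.1 kcal/mol at ωB97M-V/def2-TZVP: within that allowance; without the median added the miss is 3.3 kcal/mol; this step is itself among the 118 steps counted.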